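Can you take me through these two reactions, from the drawings to the numbers?

Gladly, and we begin with the drawings themselves: the first reaction is `C1[O:6][CH:8]=[N:13][CH2:2]1>>C([OH:6])[CH:2]=[N+:13]=[CH-:8]`, and the second reaction is `C[CH2:12][N:3]1[CH2:11][C@H:9]1CO>>C[CH2:12][CH2:11]/[N:3]=[CH:9]/CO`. Both start from a ring and end with an open chain, and it pays to read each one atom by atom.

Take the first reaction. What goes in is a five-membered ring with one oxygen and one nitrogen in it. Walk round it: O6 is bonded to C8, C8 carries one hydrogen and a double bond to N13, N13 is bonded to C2, and C2 is a methylene carbon whose two hydrogens include H2. An unlabelled methylene carbon closes the ring from C2 back to O6. At the start, then, O6 has two bonds to carbon and no hydrogen.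

Two bonds break in this reaction: C8-O6, which opens the ring, and C2-H2, which takes H2 off the carbon beside the nitrogen. One bond forms, O6-H2, so the hydrogen that left C2 ends up on the oxygen. C2-N13 rises to a double bond. Read off the right-hand side, the product is a chain: a hydroxyl group at one end, the unlabelled methylene carbon, then C2 with one hydrogen left, then N13, and C8 at the other end. C8 keeps its hydrogen and its link to N13, and it has lost its oxygen. N13 now stands between two double bonds and carries a formal plus charge, while C8 carries a formal minus charge. The hydroxyl group and the pair of formal charges are new at the end.

Each barrier is counted from the minimum at the reactant end of the path; all stand at ωB97M-V/def2-TZVP on geometries from B3LYP-D3(BJ)/def2-SVP in the gas phase. Zero-point and thermal terms come from a frequency calculation at B3LYP-D3(BJ)/def2-SVP, at 298.15 K. From electronic energy to free energy, the first reaction's barrier in kcal/mol reads 90.4 (electronic energy), 86.2 (zero-point energy added), 85.9 (enthalpy), 86.7 (free energy, harmonic, 1 atm), 86.6 (free energy, low modes after Grimme, 1 M).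

The second reaction starts from a three-membered ring of one nitrogen and two carbons. N3, C9 and C11 are its atoms. N3 carries an ethyl group, tied on through the methylene carbon C12. C9 carries one hydrogen and a hydroxymethyl group, and it is drawn as a stereocentre. C11 is the methylene carbon of the ring, bonded to both N3 and C9.

Two bonds break here, C12-N3 and C11-C9, and one forms, C12-C11. Read as a movement, C12 leaves N3 and is taken up by C11, carrying its methyl group with it, and the ring opens where C11 and C9 part. N3-C9 rises to a double bond. At the end stands an open chain: a propyl group, built from the ethyl group and C11, sits on N3, and N3 is doubly bonded to C9, which still bears its hydrogen and its hydroxymethyl group. The new group is an imine, with the arrangement about its double bond fixed in the drawing, and the stereocentre at C9 is gone. The oxygen and all the hydrogens stay on the atoms that held them at the start.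

For the second reaction, in kcal/mol: 89.7 in electronic energy, 87.3 with zero-point energy, 87.3 as an enthalpy, 87.5 as a free energy (harmonic, 1 atm), 87.5 as a free energy (low modes after Grimme, 1 M).

From 1 atm to 1 M neither free-energy barrier moves: in each reaction one species becomes one saddle point. What is left of the last step once the standard state is set aside, about -0.1 in the first reaction and about +0.1 kcal/mol in the second, is the low modes' treatment after Grimme.

Now lay the two drawings beside each other. Each begins with a ring and ends as an open chain. In each, two bonds break, one forms, and one further bond to the nitrogen rises to a double bond. They part in what travels. In the first reaction the atom that moves is a hydrogen, going from carbon to oxygen. In the second reaction it is a methylene carbon, which takes its methyl group with it from nitrogen to carbon. The oxygen of the first reaction sits in the ring and ends in a hydroxyl group, while the oxygen of the second reaction stands outside the ring in a hydroxyl group from start to end. The first reaction ends with two formal charges, and the second ends with none. The rings differ as well: five atoms in the first reaction, three in the second.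

For these two ring openings, in the first reaction a hydrogen is among the atoms whose bonds form or break, in the second reaction none is; both start from one molecule and end as one; the two are paired because their electronic barriers lie within 5.0 kcal/mol, their heavy atoms within three, they share no molecule and are not of one class.

The two barriers lie within 1.0 kcal/mol of each other at both ends of the series, in electronic energy and in free energy (low modes after Grimme, 1 M). Zero-point energy gives -1.8, the step to enthalpy -0.3, the step to free energy +0.6 and the last step -0.1 kcal/mol to the first reaction's barrier less the second's: in sum -1.6 kcal/mol, from +0.7 kcal/mol in electronic energy to -0.9 kcal/mol in free energy (low modes after Grimme, 1 M); a plus raises the first reaction's barrier against the second's. No other step moves the gap as far as zero-point energy does; among pairs of this kind (a hydrogen at the changing bonds in one reaction alone; both from one molecule to one) chosen as this one is, computed alike, in which one step leads at all, it is that step in 74 of every 100; zero-point energy and the step to free energy pull against each other. With zero-point energy the first reaction's barrier changes by -4.2 and the second reaction's by -2.4 kcal/mol: the lower step is the first reaction's.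

Go back to the five-membered ring: C2-H2 sits on the ring carbon that stands beside N13. Counted off the drawings, the first reaction has five bonds to hydrogen at its start and the second eleven. The first reaction has five modes above 2,500 cm-1 in the reactant and four at the saddle point; the second has eleven and eleven; in both the first count equals the number of bonds to hydrogen atoms; the first reaction has one such mode fewer at its saddle point and one bond to hydrogen that breaks, C2-H2; the second reaction has none fewer and none that breaks. The first reaction's zero-point step has -4.1 from the modes above 2,500 cm-1 and -0.1 kcal/mol from all other modes together, the second's 0.0 and -2.4 kcal/mol: the part of the modes above 2,500 cm-1 is the lower in the first reaction. As in 79 of 100 pairs of this kind, the reaction with a hydrogen among the atoms whose bonds form or break has the lower zero-point step; this share is counted over all pairs of the kind, and asks only which zero-point step is the lower. In the first reaction one stretch of a bond to hydrogen, a mode above 2,500 cm-1, is there in the reactant and not at the saddle point: that of the bond that breaks; its zero-point energy comes off the barrier; all other modes together close again 2.3 kcal/mol of the gap of 4.1 kcal/mol that the modes above 2,500 cm-1 put between the two zero-point steps.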